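`[CH:2]#[N+:7][CH2-:1].CC(C)[C:8]#[CH:9]`

One hydrogen sits on C2 and two on C1, the two ends of the chain through the positively charged N7, while the alkyne bears an isopropyl group on C8 and a hydrogen on C9: `[CH:2]#[N+:7][CH2-:1].CC(C)[C:8]#[CH:9]>>CC(C)[C:8]1=[CH:9][CH:2]=[N:7][CH2:1]1`. As drawn, from left to right, this step is a 1,3-dipolar cycloaddition of a nitrile ylide to an alkyne. The bonds C1-C8 and C2-C9 form. The product is a five-membered ring with one carbon-carbon double bond and one carbon-nitrogen double bond, and the isopropyl group stands on the carbon-carbon double bond.

A forecaster would expect the nitrile ylide to be very reactive. The forecaster reasoned that a small frontier orbital gap and a negatively charged carbon end should let even an unactivated alkyne react with little distortion. The isopropyl group was thought to be a weak donor that would neither lower the barrier strongly nor raise it much. The forecaster concluded that the barrier should be low. The reaction should also be strongly downhill. The forecaster argued that an energy-rich dipole would be trading two pi bonds for two carbon-carbon sigma bonds.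

For the numbers, unless something else is named, an energy here is an electronic energy at ωB97M-V/def2-TZVP on geometries from B3LYP-D3(BJ)/def2-SVP in the gas phase and a barrier is counted from the separated molecules. The step has a 10.5 kcal/mol barrier above the separated molecules, in electronic energy at ωB97M-V/def2-TZVP//B3LYP-D3(BJ)/def2-SVP in the gas phase. The blind forecast of 6.5 kcal/mol for the barrier in electronic energy above the separated molecules at ωB97M-V/def2-TZVP//B3LYP-D3(BJ)/def2-SVP in the gas phase was 4.0 kcal/mol too low.

That figure is one of several for the same saddle point. Zero-point energy enters next, with an 11.7 kcal/mol barrier above the separated molecules, in electronic energy with zero-point energy at ωB97M-V/def2-TZVP//B3LYP-D3(BJ)/def2-SVP in the gas phase. Enthalpy gives an 11.2 kcal/mol barrier above the separated molecules, in enthalpy at ωB97M-V/def2-TZVP//B3LYP-D3(BJ)/def2-SVP in the gas phase. What enters the rate of a step is the reversible work of carrying the reactants up to the saddle point. The harmonic treatment yields a 22.9 kcal/mol barrier above the separated molecules, in free energy (harmonic, 1 atm) at ωB97M-V/def2-TZVP//B3LYP-D3(BJ)/def2-SVP in the gas phase. Treating the low modes after Grimme yields a 23.4 kcal/mol barrier above the separated molecules, in free energy (low modes after Grimme, 1 atm) at ωB97M-V/def2-TZVP//B3LYP-D3(BJ)/def2-SVP in the gas phase. A change of standard state brings a 21.0 kcal/mol barrier above the separated molecules, in free energy (harmonic, 1 M) at ωB97M-V/def2-TZVP//B3LYP-D3(BJ)/def2-SVP in the gas phase. With the low modes after Grimme at that standard state, the calculation arrives at a 21.5 kcal/mol barrier above the separated molecules, in free energy (low modes after Grimme, 1 M) at ωB97M-V/def2-TZVP//B3LYP-D3(BJ)/def2-SVP in the gas phase.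

The zero of the count is a choice as well, because the two partners also form a complex at the reactant end of the path. From that minimum the step has a 13.6 kcal/mol barrier above the complex of the two partners, in electronic energy at ωB97M-V/def2-TZVP//B3LYP-D3(BJ)/def2-SVP in the gas phase. The matching free-energy value is a 16.2 kcal/mol barrier above the complex of the two partners, in free energy (low modes after Grimme, 1 M) at ωB97M-V/def2-TZVP//B3LYP-D3(BJ)/def2-SVP in the gas phase.

The step leads to the ring. The separated species show a -94.9 kcal/mol reaction energy between the separate, relaxed molecules of the two sides, in electronic energy at ωB97M-V/def2-TZVP//B3LYP-D3(BJ)/def2-SVP in the gas phase. The blind forecast of -78.0 kcal/mol for the reaction energy in electronic energy between the separate, relaxed molecules of the two sides at ωB97M-V/def2-TZVP//B3LYP-D3(BJ)/def2-SVP in the gas phase was 16.9 kcal/mol too high. The path has a -91.8 kcal/mol reaction energy between the minima at the two ends of the path, in electronic energy at ωB97M-V/def2-TZVP//B3LYP-D3(BJ)/def2-SVP in the gas phase. The geometry method gives a -88.5 kcal/mol reaction energy between the minima at the two ends of the path, in electronic energy at B3LYP-D3(BJ)/def2-SVP in the gas phase.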